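As drawn, the two partners carry their groups on or next to the reacting atoms. In `CC(=O)[N-:1][N+:3](C)=[CH2:5]` the acetyl group sits on N1, which has the formal negative charge. N3 has the formal positive charge and bears a methyl group and the methylene end C5. In `O=C(C(F)(F)F)[CH:8]=[CH2:6]` the trifluoroacetyl group sits on C8, while C6 is a plain methylene end.

Two bonds form on every path, and the fork lies in how the ends pair up. One pairing makes C5-C6 and N1-C8, which puts the substituted carbon C8 on N1: `CC(=O)[N-:1][N+:3](C)=[CH2:5].O=C(C(F)(F)F)[CH:8]=[CH2:6]>>CC(=O)[N:1]1[N:3](C)[CH2:5][CH2:6][C@H:8]1C(=O)C(F)(F)F`. The rival pairing makes C5-C8 and N1-C6, which puts C8 on C5: `CC(=O)[N-:1][N+:3](C)=[CH2:5].O=C(C(F)(F)F)[CH:8]=[CH2:6]>>CC(=O)[N:1]1[N:3](C)[CH2:5][C@@H:8](C(=O)C(F)(F)F)[CH2:6]1`. In both, C5-N3 drops to a single bond and C6-C8 drops to a single bond. Each pairing has an endo and an exo form. The endo substituted carbon at nitrogen path leads to `CC(=O)N1[C@H](C(=O)C(F)(F)F)CCN1C`, the exo substituted carbon at carbon path to `CC(=O)N1C[C@@H](C(=O)C(F)(F)F)CN1C`, the endo substituted carbon at carbon path to `CC(=O)N1C[C@H](C(=O)C(F)(F)F)CN1C` and the exo substituted carbon at nitrogen path to `CC(=O)N1[C@@H](C(=O)C(F)(F)F)CCN1C`. Within each pairing the endo and exo products are drawn as mirror images, but the hand is arbitrary, as each path gives both enantiomers.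

The forecaster reasoned that the acetyl group would drain density from N1, and so mistook C5 for the more nucleophilic end of the dipole, which in an azomethine imine is the end nitrogen, N1. It reasoned that C6 would be the more electrophilic end of the alkene, as the beta carbon of a conjugated ketone. Pairing C5 with C6 should then give the earlier, stronger bond, and N1 would close onto C8. From that mistaken premise about C5, the forecaster judged that the pairing of C5 with C8 would mismatch the ends, so both of its transition states should lie higher. Within each pairing the forecaster expected that the endo path would lie below the exo path. It thought that the trifluoroacetyl carbonyl would gain a stabilizing contact with the N3-C5 fragment in the endo approach and that the exo approach would lose it.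

Energies are given in electronic energy at ωB97M-V/def2-TZVP//B3LYP-D3(BJ)/def2-SVP in the gas phase and a barrier is counted from the separated molecules, unless something else is named. The blind forecast that the barriers would rise in the order the endo substituted carbon at nitrogen path, the exo substituted carbon at nitrogen path, the endo substituted carbon at carbon path and the exo substituted carbon at carbon path does not hold: in rising order of the barrier in electronic energy above the separated molecules at ωB97M-V/def2-TZVP//B3LYP-D3(BJ)/def2-SVP in the gas phase: the endo substituted carbon at carbon path, -0.4 kcal/mol; the endo substituted carbon at nitrogen path, 0.9 kcal/mol, and the exo substituted carbon at carbon path, 1.7 kcal/mol, about the same; the exo substituted carbon at nitrogen path, 5.6 kcal/mol.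

Between the two endo paths, the barrier in electronic energy above the separated molecules at ωB97M-V/def2-TZVP//B3LYP-D3(BJ)/def2-SVP in the gas phase of the endo substituted carbon at nitrogen path lies 1.3 kcal/mol above that of the endo substituted carbon at carbon path, and the endo substituted carbon at carbon path is favoured over the endo substituted carbon at nitrogen path, of the paths computed. That result belongs to ωB97M-V/def2-TZVP; the levels tried divide on which path they name. For comparison, the calculation also has a -6.8 kcal/mol barrier in electronic energy above the separated molecules at B3LYP-D3(BJ)/def2-SVP in the gas phase on the endo substituted carbon at nitrogen path and a -6.5 kcal/mol barrier in electronic energy above the separated molecules at B3LYP-D3(BJ)/def2-SVP in the gas phase on the endo substituted carbon at carbon path.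

What of the transition states themselves? The bond orders are of Wiberg's kind, in the IAO basis, at B3LYP-D3(BJ)/def2-SVP, and the transition state is early in all four paths. Take the endo form of the C5-C6 pairing: C5-C6 has made 44% of its change in bond order at the transition state of the endo substituted carbon at nitrogen path, and N1-C8 has made 13% of its change in bond order. In the exo form of the rival pairing, C5-C8 has made 13% of its change in bond order at the transition state of the exo substituted carbon at carbon path, and N1-C6 has made 31% of its change in bond order. The endo form of that pairing has its own balance: at the transition state of the endo substituted carbon at carbon path, N1-C6 is further along than C5-C8. The remaining path has a balance of its own too: at the transition state of the exo substituted carbon at nitrogen path, N1-C8 is less advanced than C5-C6. On average the two forming bonds stand at 22% of their change in bond order at the transition state of the endo substituted carbon at carbon path, and on average the two forming bonds stand at 22% of their change in bond order at the transition state of the exo substituted carbon at carbon path. On average the two forming bonds stand at 28% of their change in bond order at the transition state of the endo substituted carbon at nitrogen path, and on average the two forming bonds stand at 29% of their change in bond order at the transition state of the exo substituted carbon at nitrogen path.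

Does this mean share go along with the barrier here?

Among the four paths, in every pair that differs in both, the lower barrier in electronic energy above the separated molecules at ωB97M-V/def2-TZVP//B3LYP-D3(BJ)/def2-SVP in the gas phase goes with the smaller mean share of their change in bond order that the two forming bonds have made at the transition state; in two further pairs the barrier differs though that share does not.

Now the reaction energies. In rising order of the reaction energy in electronic energy between the separate, relaxed molecules of the two sides at ωB97M-V/def2-TZVP//B3LYP-D3(BJ)/def2-SVP in the gas phase: the endo substituted carbon at nitrogen path, -49.2 kcal/mol, and the exo substituted carbon at nitrogen path, -49.2 kcal/mol, about the same; the endo substituted carbon at carbon path, -47.8 kcal/mol, and the exo substituted carbon at carbon path, -47.7 kcal/mol, about the same. The small gap between the last two can only come from the conformers computed.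

Does the reaction energy go along with the barrier here?

Among the four paths, in every pair that differs in both, the lower barrier in electronic energy above the separated molecules at ωB97M-V/def2-TZVP//B3LYP-D3(BJ)/def2-SVP in the gas phase goes with the higher reaction energy between the separate, relaxed molecules of the two sides; in two further pairs the barrier differs though the reaction energy does not.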